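I start with the drawing: `CC[N+:2](=[CH2:8])[O-:9].CCC(=O)[C:6](C)=[CH2:3]>>CCC(=O)[C@@:6]1(C)[CH2:8][N:2](CC)[O:9][CH2:3]1`. In the left molecule, N2 carries an ethyl group and a formal positive charge. C8 is a methylene end, double-bonded to N2. O9 is bonded to N2 and has a formal negative charge. In the partner, C6 carries a methyl group and the propanoyl group. C3 is a methylene end, double-bonded to C6. I pair the ends as drawn: C8 goes to C6, and O9 goes to C3. Two bonds form, C8-C6 and O9-C3. C8-N2 drops to a single bond. C6-C3 drops to a single bond. The product ring holds five atoms: C6, C8, N2, O9 and C3. C6 keeps its methyl group and its propanoyl group.

As drawn, from left to right, this step is a 1,3-dipolar cycloaddition of a nitrone to an alkene.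

Now the saddle point. I take it in its exo form, where the propanoyl carbonyl is s-trans to the reacting C6-C3 double bond and the reacting atoms form a ring of five atoms. It was optimised at B3LYP-D3(BJ)/def2-SVP, and the minima on both sides were too. Those are my structures. Every other level here is a single point on them.

Three questions are open. What does a single point at ωB97M-V/def2-TZVP do to the barrier? What does one at ωB97X-D/6-311+G(d,p) do? And how high is the barrier at each level?

What follows is electronic energy at B3LYP-D3(BJ)/def2-SVP in the gas phase, with each barrier counted from the separated molecules, wherever nothing else is named.

I take the shifts one at a time, starting with the first single point. From B3LYP-D3(BJ)/def2-SVP to ωB97M-V/def2-TZVP//B3LYP-D3(BJ)/def2-SVP the barrier, counted from the separated molecules, rises by 4.9 kcal/mol; both barriers are in electronic energy in the gas phase. On to the second. From B3LYP-D3(BJ)/def2-SVP to ωB97X-D/6-311+G(d,p)//B3LYP-D3(BJ)/def2-SVP the barrier, counted from the separated molecules, rises by 4.9 kcal/mol; both barriers are in electronic energy in the gas phase.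

Now the barriers themselves, starting from the structures' own level. This saddle point has a barrier that comes to 6.1 kcal/mol in electronic energy above the separated molecules at B3LYP-D3(BJ)/def2-SVP in the gas phase. With the first single point, I write down a barrier that comes to 11.0 kcal/mol in electronic energy above the separated molecules at ωB97M-V/def2-TZVP//B3LYP-D3(BJ)/def2-SVP in the gas phase. With the second, I write down a barrier that comes to 11.0 kcal/mol in electronic energy above the separated molecules at ωB97X-D/6-311+G(d,p)//B3LYP-D3(BJ)/def2-SVP in the gas phase.

That leaves the two ends of the step, the separate molecules on the left and the ring `CCC(=O)[C@]1(C)CON(CC)C1` on the right. The structures' own level gives a -25.9 kcal/mol reaction energy in electronic energy between the separate, relaxed molecules of the two sides at B3LYP-D3(BJ)/def2-SVP in the gas phase. The first single point gives a -30.1 kcal/mol reaction energy in electronic energy between the separate, relaxed molecules of the two sides at ωB97M-V/def2-TZVP//B3LYP-D3(BJ)/def2-SVP in the gas phase. The second gives a -28.6 kcal/mol reaction energy in electronic energy between the separate, relaxed molecules of the two sides at ωB97X-D/6-311+G(d,p)//B3LYP-D3(BJ)/def2-SVP in the gas phase.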